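Which bonds change when this nitrile sulfide meets this ketone, and what does the barrier come to?

Read the groups at the reacting atoms straight off the drawing: `O=C(C(F)(F)F)[C:7]#[N+:5][S-:6].CC[C:8](C1CC1)=[O:9]>>CC[C@:8]1(C2CC2)[S:6][N:5]=[C:7](C(=O)C(F)(F)F)[O:9]1`. As drawn, from left to right, this step is a 1,3-dipolar cycloaddition of a nitrile sulfide to a carbonyl group.

The left-hand molecule holds a chain of three reacting atoms, C7, N5 and S6. C7 carries a trifluoroacetyl group, whose carbonyl carbon bears a trifluoromethyl group and its own oxygen. C7 is joined to N5 by a triple bond. N5 bears the formal plus charge, and the terminal S6 bears the formal minus charge and has N5 as its sole neighbour. The partner is the ketone `CC[C:8](=[O:9])C1CC1`. Its carbonyl carbon C8 carries an ethyl group and a cyclopropyl group and holds no hydrogen, and O9 is joined to C8 by a double bond.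

The ends of the chain pair with the two atoms of the carbonyl group: C7 with O9, S6 with C8. Two bonds form, C7-O9 and S6-C8. C7-N5 drops to a double bond, and O9-C8 drops to a single bond. The nitrogen-sulfur bond is drawn single on both sides of the arrow. The carbonyl group inside the trifluoroacetyl group stays as drawn, and so does the cyclopropyl ring.

What is new in `CC[C@@:8]1(C2CC2)[O:9][C:7](C(=O)C(F)(F)F)=[N:5][S:6]1` is a five-membered ring, closed by the two new bonds and free of formal charges. C7 keeps the trifluoroacetyl group beside O9 and N5. C8 now carries four different groups, ethyl, cyclopropyl, O9 and S6, and the drawing gives it one configuration.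

B3LYP-D3(BJ)/def2-SVP, gas phase, for energies, geometries and harmonic frequencies alike; in this class two molecules meet at the saddle point, and both barriers count from the separated molecules. Vibrations keep half a quantum each even at absolute zero: the zero-point energy; its change on the way to the saddle point goes into the barrier. In electronic energy 2.6 kcal/mol, with zero-point energy 3.4 kcal/mol: this reaction's correction comes to +0.8 kcal/mol. Over 42 counted reactions of the class: a median of +1.2 kcal/mol, +0.9 kcal/mol to +1.8 kcal/mol for four in five. Adding 1.2 kcal/mol to the electronic barrier of each of these reactions gave the one with zero-point energy to within 0.6 kcal/mol in at least four cases in five: the margin to keep. This reaction's own sum, 3.8 kcal/mol, misses the computed 3.4 kcal/mol by 0.4 kcal/mol: inside the margin.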